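Bonds to make and break, read off `Fc1cccc(/[N:2]=[CH:4]/[CH:5]=[N+:9]=[N-:3])c1>>Fc1cccc(-[n:2]2[n:3][n:9][cH:5][cH:4]2)c1`: N2-N3 has to form, and no bond is drawn as breaking outright. The step drawn here, read from left to right, is a ring closure of an alpha-diazoimine to a 1,2,3-triazole. Left side first: the reactant is an open chain, with an aryl ring on N2 and a diazo end on C5. N2 is double-bonded to C4, C4 is singly bonded to C5, C5 is double-bonded to N9, and N9 is double-bonded to the terminal N3. Formal charges to keep in mind: plus on N9, minus on N3. Right side: the product is a neutral five-membered ring, its atoms in the order N2, N3, N9, C5, C4. The new N2-N3 bond ties the terminal nitrogen of the diazo end onto the imine nitrogen. Write the ring with alternating single and double bonds, and N2-C4 and C5-N9 drop to single bonds while C4-C5 rises to a double bond. N2 then has three single bonds, to N3, to C4 and to the aryl carbon. The aryl ring has a fluorine meta to that carbon. C4 and C5 each carry one hydrogen; N3 and N9 carry none. One set of geometries, optimised at B3LYP-D3(BJ)/def2-SVP, serves both levels; by reaction energy is meant the difference between the reactant and the product, each at its lowest located minimum; the energies are electronic, in the gas phase. This step's reaction energy reads -17.5 kcal/mol at B3LYP-D3(BJ)/def2-SVP and -22.2 kcal/mol at ωB97M-V/def2-TZVP, a shift of -4.7 kcal/mol. Over 92 counted steps of this class, the same change of level shifts the reaction energy by -4.5 kcal/mol in the median, by -5.7 kcal/mol to -3.9 kcal/mol in eight of ten; among those counted, this step lies inside that span. With a further step of this class in hand, the class's rule gives that step's reaction energy at ωB97M-V/def2-TZVP as the one at B3LYP-D3(BJ)/def2-SVP less 4.5 kcal/mol, with a margin of 1.2 kcal/mol (how far that span reaches from its median); the margin tells how well the one level can stand in for the other in this class, not how accurate either is. On this step: -17.5 kcal/mol less 4.5 kcal/mol gives -22.0 kcal/mol, against -22.2 kcal/mol at ωB97M-V/def2-TZVP, 0.2 kcal/mol away, inside the margin.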